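`FC(F)(F)[C:1]([CH:2]=[CH2:9])=[CH2:8].CCC(=O)/[CH:7]=[CH:5]/C`

Notes to self: one saddle point, several barriers.

The trifluoromethyl group sits on C1, next to the methylene end C8. The propanoyl group sits on C7, and a methyl group sits on C5. The step as drawn: `FC(F)(F)[C:1]([CH:2]=[CH2:9])=[CH2:8].CCC(=O)/[CH:7]=[CH:5]/C>>CCC(=O)[C@H:7]1[CH2:8][C:1](C(F)(F)F)=[CH:2][CH2:9][C@@H:5]1C`.

As drawn, from left to right, this step is a Diels-Alder reaction.

Two bonds form, C9-C5 and C8-C7, and a six-membered ring closes. C2-C1 rises to a double bond. C9-C2 drops to a single bond, as do C1-C8 and C5-C7. The transition state holds the reacting atoms in a ring of six atoms and is exo, with the propanoyl group as the reference group.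

How high is the climb to this saddle point? What becomes of that number when the kind of energy changes, and when the count starts somewhere else?

First the baseline: energies are given in electronic energy at ωB97M-V/def2-TZVP//B3LYP-D3(BJ)/def2-SVP in the gas phase and a barrier is counted from the separated molecules, unless something else is named. The bare figure for this step is a barrier that comes to 16.5 kcal/mol in electronic energy above the separated molecules at ωB97M-V/def2-TZVP//B3LYP-D3(BJ)/def2-SVP in the gas phase.

Now the ladder of energies. Zero-point energy is the vibrational energy that a molecule keeps even in its lowest vibrational state. With that term in, the step has a barrier that comes to 18.6 kcal/mol in electronic energy with zero-point energy above the separated molecules at ωB97M-V/def2-TZVP//B3LYP-D3(BJ)/def2-SVP in the gas phase. Next rung: the step has a barrier that comes to 17.8 kcal/mol in enthalpy above the separated molecules at ωB97M-V/def2-TZVP//B3LYP-D3(BJ)/def2-SVP in the gas phase. Then comes the free energy, where the calculation puts the step at a barrier that comes to 31.6 kcal/mol in free energy (harmonic, 1 atm) above the separated molecules at ωB97M-V/def2-TZVP//B3LYP-D3(BJ)/def2-SVP in the gas phase. Cross-check on the geometry level: the barrier, counted from the separated molecules, rises by 15.1 kcal/mol when free energy (harmonic, 1 atm) takes the place of electronic energy at B3LYP-D3(BJ)/def2-SVP in the gas phase. Treating the low modes differently leaves the step with a barrier that comes to 32.9 kcal/mol in free energy (low modes after Grimme, 1 atm) above the separated molecules at ωB97M-V/def2-TZVP//B3LYP-D3(BJ)/def2-SVP in the gas phase. The standard state is the last thing to change, and the harmonic treatment then brings a barrier that comes to 29.7 kcal/mol in free energy (harmonic, 1 M) above the separated molecules at ωB97M-V/def2-TZVP//B3LYP-D3(BJ)/def2-SVP in the gas phase. The Grimme treatment on that same standard state brings a barrier that comes to 31.0 kcal/mol in free energy (low modes after Grimme, 1 M) above the separated molecules at ωB97M-V/def2-TZVP//B3LYP-D3(BJ)/def2-SVP in the gas phase.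

Where does the count start? The other zero is the complex that the two partners form. From there the step has a barrier that comes to 20.9 kcal/mol in electronic energy above the complex of the two partners at ωB97M-V/def2-TZVP//B3LYP-D3(BJ)/def2-SVP in the gas phase. Keeping that zero and moving to free energy, the step has a barrier that comes to 24.7 kcal/mol in free energy (harmonic, 1 atm) above the complex of the two partners at ωB97M-V/def2-TZVP//B3LYP-D3(BJ)/def2-SVP in the gas phase. How far apart do the two zeros lie? Counted from the complex of the two partners the barrier in electronic energy at B3LYP-D3(BJ)/def2-SVP in the gas phase is 5.9 kcal/mol higher than counted from the separated molecules. Keep basis-set superposition in mind: with a double-zeta basis, partners that sit close use each other's basis functions, so the complex and the saddle point both come out a few kcal/mol too low relative to the separated molecules.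

Now where the step leads. The step shows a -40.4 kcal/mol reaction energy in electronic energy between the minima at the two ends of the path at B3LYP-D3(BJ)/def2-SVP in the gas phase. It also shows a -43.5 kcal/mol reaction energy in electronic energy between the minima at the two ends of the path at ωB97M-V/def2-TZVP//B3LYP-D3(BJ)/def2-SVP in the gas phase.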